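What exactly changes in this step, and what can be said about its barrier? Let us begin with the drawing: `C[N+:6](C)([O-:5])[CH2:9][CH2:7]CC#N>>C[N:6](C)[OH:5].N#CC[CH:7]=[CH2:9]`. The step drawn here, read from left to right, is a Cope elimination. In the reactant, `C[N+:6](C)([O-:5])[CH2:9][CH2:7]CC#N`, N6 has a formal positive charge and O5, bonded to it, a formal negative charge. N6 also bears two methyl groups and the methylene carbon C9. C9 is bonded to C7, and C7 holds H7 and a cyanomethyl group, whose cyano group stands one carbon away from C7. Two bonds break, H7-C7 and C9-N6, and one forms, H7-O5. C7-C9 rises to a double bond in `C=CCC#N`, and in `C[N:6](C)[OH:5]` the neutral N6 bears O5 as a hydroxyl group. Electronic energies in the gas phase, barriers from the reactant at its lowest located minimum; both levels on geometries from B3LYP-D3(BJ)/def2-SVP. At M06-2X/def2-TZVP this step's barrier is 26.3 kcal/mol, at ωB97M-V/def2-TZVP 25.6 kcal/mol: a move by -0.7 kcal/mol. Of its class 58 steps are computed alike: for them that move has a median of -0.7 kcal/mol, and eight of ten lie between -1.0 kcal/mol and 0.0 kcal/mol: this step lies inside that span. For a next step of this class computed alike, add the class's median to its barrier at M06-2X/def2-TZVP and allow 0.7 kcal/mol either way for the barrier at ωB97M-V/def2-TZVP: the sum lay that near in eight of ten or more of the steps counted. With nothing added this step's barriers at M06-2X/def2-TZVP and at ωB97M-V/def2-TZVP lie 0.7 kcal/mol apart; the class's median added gives a sum of 25.6 kcal/mol, 0.0 kcal/mol away: within the allowance. The 58 steps counted include this step.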